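On seeing `CC(=O)[N:9]=[S@:2](c1cccc(Cl)c1)[CH2:8][C:6](C)=[CH2:1]>>CC(=O)[N:9]([CH2:1][C:6](C)=[CH2:8])[S:2]c1cccc(Cl)c1`, the forecaster reasoned that the right-hand side should hold the sturdier bonds.

As drawn, from left to right, this step is a [2,3] rearrangement of an allyl sulfilimine to an N-allyl sulfenamide.

As drawn, S2 carries the aryl ring with its chlorine, a double bond to N9 and a single bond to C8, and N9 bears the acetyl group. C8 is joined to C6, which carries a methyl group and a double bond to C1. On the right, N9 holds the acetyl group, S2 and C1. C1-N9 forms and C8-S2 breaks, while C1-C6 and S2-N9 drop to single bonds and C6-C8 rises to a double bond. Both sides are drawn without formal charges, and the acetyl group and the aryl ring come through the drawing unchanged.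

The forecaster argued that a weak and polarised sulfur-nitrogen bond would give way to a robust nitrogen-carbon single bond and a covalent link between sulfur and nitrogen. It concluded that the step should be strongly downhill. The forecaster reasoned that such a step should have an early transition state. It expected the forming bond to be long at that point and the breaking bond to be stretched only modestly. The forecaster assumed that room temperature or gentle warming should be enough to run this step. It expected the methyl group on C6 to steady partial positive character there and lower the barrier somewhat. It expected the aryl group with its meta chlorine to make sulfur a better leaving centre. The forecaster inferred its figure for the barrier from these points.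

Now the calculated structures. The optimised saddle point has a single imaginary frequency of 204i cm-1. In that motion, C1-N9 makes up 69% of the stretching of the two forming and breaking bonds in the imaginary mode, and C8-S2 makes up 31% of the stretching of the two forming and breaking bonds in the imaginary mode.

What do the two reacting bonds look like at that point? The new bond comes out with C1-N9 measuring 1.47 Å at the product end of the path and C1-N9 measuring 2.35 Å at the transition state. The forecast of 2.20 Å for C1-N9 turned out 0.15 Å too short, which counts as a hit.

The other reacting bond shows C8-S2 measuring 1.88 Å at the reactant end of the path and C8-S2 measuring 2.51 Å at the transition state. The forecast of 2.30 Å for C8-S2 turned out 0.21 Å too short.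

How far has the bonding itself gone at the same point? The bond orders are of Wiberg's kind, in the IAO basis and the charges are IAO charges, at B3LYP-D3(BJ)/def2-SVP. The two reacting bonds stand at a bond order of 0.25 for C1-N9 at the transition state and a bond order of 0.32 for C8-S2. Within the carbon chain, the calculation has a bond order of 1.42 for C6-C8 and a bond order of 1.49 for C1-C6. Bond by bond, C1-N9 has covered 25% of the way to its product bond order, and C8-S2 has covered 62% of the way to its product bond order. The two forming and breaking bonds have made 44% of their change in bond order on average. The blind forecast that the transition state would be early does not hold: the transition state is central.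

Next comes the course of the path. Along the path the bonds change in one stage, and along the path C8-S2 changes before C1-N9. Sulfur and nitrogen can be read at both points as well. The calculation places S2 with a charge of 0.87 e at the reactant end of the path and S2 with a charge of 0.57 e at the transition state. Nitrogen appears as N9 with a charge of -0.70 e at the reactant end of the path and N9 with a charge of -0.57 e at the transition state.

That leaves the energies. Here the level is ωB97M-V/def2-TZVP//B3LYP-D3(BJ)/def2-SVP in the gas phase, energies are told in free energy (harmonic, 1 M) and a barrier is measured from the minimum at the reactant end of the path, save where something else is named. Across the step as a whole, the calculation gives a -22.0 kcal/mol reaction energy between the minima at the two ends of the path, in free energy (harmonic, 1 M) at ωB97M-V/def2-TZVP//B3LYP-D3(BJ)/def2-SVP in the gas phase. Going from the gas phase to the SMD (solvation model based on density) continuum model of acetonitrile at B3LYP-D3(BJ)/def2-SVP, in electronic energy, moves the barrier, counted from the reactant at its lowest located minimum, by 0.3 kcal/mol: the two values count as about the same. Going from the gas phase to the SMD (solvation model based on density) continuum model of toluene at B3LYP-D3(BJ)/def2-SVP, in electronic energy, moves the barrier, counted from the reactant at its lowest located minimum, by 0.1 kcal/mol: the two values count as about the same.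

Now the climb itself, method by method. One set of structures, the saddle point and the minima on both sides as optimised at B3LYP-D3(BJ)/def2-SVP, gives a barrier in free energy (harmonic, 1 M) above the minimum at the reactant end of the path in the gas phase of 9.8 kcal/mol at B3LYP-D3(BJ)/def2-SVP, 13.6 kcal/mol at B3LYP-D3(BJ)/def2-TZVP, 17.4 kcal/mol at PBE0-D3(BJ)/def2-TZVP, 17.6 kcal/mol at ωB97X-D/6-311+G(d,p) and 21.2 kcal/mol at ωB97M-V/def2-TZVP. The blind forecast of 21.0 kcal/mol for the barrier in free energy (harmonic, 1 M) above the minimum at the reactant end of the path at ωB97M-V/def2-TZVP//B3LYP-D3(BJ)/def2-SVP in the gas phase turned out 0.2 kcal/mol too low, which counts as a hit.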